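Which groups sit on the reacting atoms of `c1cc([C:2]([S:7][CH2:5][CH:1]=[CH2:9])=[CH2:8])ccn1>>c1cc([C:2](=[S:7])[CH2:8][CH2:9][CH:1]=[CH2:5])ccn1`? C2 carries the pyridine ring, bonded through the ring carbon opposite the ring nitrogen. C2 also carries the sulfur S7 and the terminal methylene C8, to which it is doubly bonded. S7 also carries the methylene C5, and C5 is bonded to C1, a methine doubly bonded to the terminal methylene C9. The sulfur is thus a bridge between an allyl group and a vinyl unit with the pyridine ring on its inner carbon.

How are the two ends related? Read along the chain, the atoms run C8, C2, S7, C5, C1, C9. A double bond stands at each end of this chain, and S7-C5 stands at its centre. The two methylenes C8 and C9 are the chain's outer atoms, and they share no bond in the reactant as drawn. Both sides of the arrow are neutral, with no formal charge on any atom, and the two structures are isomers.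

What must change to reach the product `[CH2:5]=[CH:1][CH2:9][CH2:8][C:2](=[S:7])c1ccncc1`? One bond forms and one breaks: C8-C9 forms between the two methylene ends, and S7-C5 breaks. The allyl unit has thus moved from sulfur to carbon, and it is now attached through its other end, C9. In the product C2 is bonded to the pyridine ring, to C8 and to the sulfur, now a carbon-sulfur double bond, and the chain C8, C9, C1, C5 finishes in a terminal double bond.

What shape does this take? All these changes belong to one step, and at its saddle point the reacting atoms form a ring of six atoms, in the shape of a boat.

How high is this barrier? Each number in a solvent rests on single points at the gas-phase geometries, in electronic energy at B3LYP-D3(BJ)/def2-SVP, and is set against the gas phase; the barrier is counted from the minimum at the reactant end of the path; up to 0.5 kcal/mol counts as about the same. The calculation gives this step a barrier of 22.3 kcal/mol in the gas phase. Acetonitrile lowers the barrier by 1.6 kcal/mol in the conductor-like model and lowers it by 1.9 kcal/mol in SMD. Toluene lowers the barrier by 0.8 kcal/mol in the conductor-like model and lowers it by 1.2 kcal/mol in SMD. In the conductor-like model the barrier comes out 0.8 kcal/mol lower in acetonitrile than in toluene.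

Which atoms take part in the bond changes? By charge is meant the IAO charge. The labelled atoms are the sulfur S7 and the carbons C1, C2, C5, C8 and C9 of the chain as drawn: at them C8-C9 forms, S7-C5 breaks, C2-S7 and C5-C1 each rise to a double bond, and C8-C2 and C1-C9 each drop to a single bond. Signs aside, the labelled atoms bear 0.17 e less charge at the transition state than at the reactant end of the path. Of every 100 steps computed alike whose labelled atoms bear over 0.10 e less charge, signs aside, at the transition state, acetonitrile in the conductor-like model lowers the barrier in 31, leaves it about the same in 36 and raises it in 33: this step is one of the 31 with the lower barrier; in SMD acetonitrile lowers this step's barrier.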